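Here is today's case, and I want you to keep your eye on the labels: `C1CC1[C:7]([CH:5]=[CH2:3])=[CH2:2].O=[N+]([O-])[C:9]#[C:1]C(F)(F)F>>O=[N+]([O-])[C:9]1=[C:1](C(F)(F)F)[CH2:3][CH:5]=[C:7](C2CC2)[CH2:2]1`. A forecaster seeing only these structures would first call the alkyne strongly electron-poor for its nitro and trifluoromethyl groups.

Before we follow that thought, let us name what is on the board. As drawn, from left to right, this step is a Diels-Alder reaction with an alkyne as the dienophile. Partner A is `[CH2:3]=[CH:5][C:7](=[CH2:2])C1CC1`, which bears C2, C3, C5 and C7, and partner B is `O=[N+]([O-])[C:9]#[C:1]C(F)(F)F`, which bears C1 and C9. Now read the drawing with me. What sits where? The nitro group stands on C9 and the trifluoromethyl group stands on C1. The cyclopropyl group stands on C7, and C2 and C3 are the two methylene ends of partner A. Which bonds are new? C3-C1 forms and C2-C9 forms, so a six-membered ring closes. In that ring C5-C7 rises to a double bond, while C3-C5 and C7-C2 drop to single bonds. C1-C9 drops to a double bond.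

What would the forecaster make of all this? The forecaster reasoned that the cyclopropyl group was a mild donor that raised the occupied frontier orbital of partner A. The forecaster expected electron density to flow from partner A into partner B. The forecaster concluded that such a pairing should have a low barrier for a reaction of an alkyne.

Which of the two new bonds should then be the shorter one at the saddle point? The forecaster argued that the nitro group made C1 the most electrophilic carbon of the alkyne. The forecaster reasoned that the cyclopropyl group gave C2 the larger orbital coefficient. The forecaster expected C3-C1 to be the more advanced bond, and it expected C2-C9 to be distinctly longer. One more question remained, the position of the saddle point along the path. The forecaster reasoned that a strongly exothermic step should have an early transition state.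

Now you leave the structures and open the calculation. For all that comes, energies are given in electronic energy at ωB97M-V/def2-TZVP//B3LYP-D3(BJ)/def2-SVP in the gas phase and a barrier is counted from the separated molecules, unless something else is named. How high is the climb? The calculation arrives at a 7.0 kcal/mol barrier at ωB97M-V/def2-TZVP//B3LYP-D3(BJ)/def2-SVP in the gas phase, in electronic energy, above the separated molecules. The blind forecast of 13.0 kcal/mol for the barrier in electronic energy above the separated molecules at ωB97M-V/def2-TZVP//B3LYP-D3(BJ)/def2-SVP in the gas phase came out 6.0 kcal/mol too high. And the whole step, from one side of the arrow to the other? Here you meet a -87.3 kcal/mol reaction energy at ωB97M-V/def2-TZVP//B3LYP-D3(BJ)/def2-SVP in the gas phase, in electronic energy, between the separate, relaxed molecules of the two sides.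

Next, look at the new bonds themselves. What about C3-C1? The optimised structure has C3-C1 at 2.47 Å at the transition state. The forecast of 2.10 Å for C3-C1 came out 0.37 Å too short. Turn now to the other new bond, where the same structure has C2-C9 at 2.37 Å. The forecast of 2.45 Å for C2-C9 came out 0.08 Å too long, which counts as a hit. But the guess that C2-C9 would be distinctly longer than C3-C1 does not hold: C2-C9 is the shorter bond at the saddle point. To give you a yardstick, the product holds C3-C1 at 1.51 Å at the product end of the path and C2-C9 at 1.50 Å.

What does reaching the saddle point cost each partner? The electronic distortion energy of partner A at B3LYP-D3(BJ)/def2-SVP in the gas phase, 10.4 kcal/mol, and that of partner B, 10.1 kcal/mol, are about the same. Set beside those two costs, you find an electronic interaction energy of -20.2 kcal/mol between the two distorted partners at the transition state at B3LYP-D3(BJ)/def2-SVP in the gas phase. And the frontier orbitals of the separate partners? The gap from the HOMO of partner A to the LUMO of partner B at B3LYP-D3(BJ)/def2-SVP, 2.6 eV, is smaller than the gap from the HOMO of partner B to the LUMO of partner A at B3LYP-D3(BJ)/def2-SVP, 8.2 eV.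

You need one convention for the last questions: by bond order is meant the Wiberg bond order in the IAO basis, by charge the IAO charge, at B3LYP-D3(BJ)/def2-SVP. How much charge has moved between the partners? Partner A has given up 0.22 e of charge at the transition state, and partner B has taken up 0.22 e of charge at the transition state. Does the path break into stages? Along the path the bonds change in one stage.

So how far have the new bonds come when you stand on the saddle point? C3-C1 has covered 18% of the way to its product bond order at the transition state, and C2-C9 has covered 20% of the way to its product bond order. On average the two forming bonds stand at 19% of their change in bond order. The blind forecast that the transition state would be early holds: the saddle point is early.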